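What is the barrier of this step, when one and the same saddle point can be quoted as several different numbers?

Take the bonds in `FC(F)S[C:9]([O:6][CH2:3][CH:2]=[CH2:1])=[S:4]>>FC(F)S[C:9](=[O:6])[S:4][CH2:1][CH:2]=[CH2:3]`: S4-C1 forms and O6-C3 breaks. The drawing asks for more than that pair. C9-O6 rises to a double bond and S4-C9 drops to a single bond, while C3-C2 rises to a double bond and C2-C1 drops to a single bond. At the transition state the reacting atoms form a ring of six atoms, in a chair. As drawn, from left to right, this step is a concerted [3,3] rearrangement of an O-allylic thiono compound to the S-allylic thiolo compound.

Now to your question, which is really three questions. How high is the saddle point? In which kind of energy are we counting? From which starting point does the count run? We need one convention to begin from, and then we can change one thing at a time. Barriers are counted from the reactant at its lowest located minimum; unless something else is named they are given in electronic energy, in the gas phase, at ωB97M-V/def2-TZVP//B3LYP-D3(BJ)/def2-SVP.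

Begin with the bare electronic energy, where the calculation gives a barrier of 27.2 kcal/mol above the reactant at its lowest located minimum, in electronic energy at ωB97M-V/def2-TZVP//B3LYP-D3(BJ)/def2-SVP in the gas phase. Now bring in the zero-point energy, and the same saddle point stands at a barrier of 25.9 kcal/mol above the reactant at its lowest located minimum, in electronic energy with zero-point energy at ωB97M-V/def2-TZVP//B3LYP-D3(BJ)/def2-SVP in the gas phase. At B3LYP-D3(BJ)/def2-SVP in the gas phase, electronic energy with zero-point energy in place of electronic energy lowers the barrier, counted from the reactant at its lowest located minimum, by 1.3 kcal/mol.

The next kind is enthalpy. The enthalpy of activation is the difference in enthalpy between the transition state and the reactant. Here the count comes to a barrier of 25.6 kcal/mol above the reactant at its lowest located minimum, in enthalpy at ωB97M-V/def2-TZVP//B3LYP-D3(BJ)/def2-SVP in the gas phase. At B3LYP-D3(BJ)/def2-SVP in the gas phase, enthalpy in place of electronic energy lowers the barrier, counted from the reactant at its lowest located minimum, by 1.6 kcal/mol.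

What happens in free energy? The harmonic treatment yields a barrier of 27.0 kcal/mol above the reactant at its lowest located minimum, in free energy (harmonic, 1 atm) at ωB97M-V/def2-TZVP//B3LYP-D3(BJ)/def2-SVP in the gas phase. At B3LYP-D3(BJ)/def2-SVP in the gas phase, free energy (harmonic, 1 atm) in place of electronic energy moves the barrier, counted from the reactant at its lowest located minimum, by 0.2 kcal/mol, which counts as about the same. Treating the low modes differently brings us to a barrier of 26.4 kcal/mol above the reactant at its lowest located minimum, in free energy (low modes after Grimme, 1 atm) at ωB97M-V/def2-TZVP//B3LYP-D3(BJ)/def2-SVP in the gas phase. At B3LYP-D3(BJ)/def2-SVP in the gas phase, free energy (low modes after Grimme, 1 atm) in place of electronic energy moves the barrier, counted from the reactant at its lowest located minimum, by 0.8 kcal/mol, which counts as about the same.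

And the standard state? Two further values belong here: a barrier of 27.0 kcal/mol above the reactant at its lowest located minimum, in free energy (harmonic, 1 M) at ωB97M-V/def2-TZVP//B3LYP-D3(BJ)/def2-SVP in the gas phase and a barrier of 26.4 kcal/mol above the reactant at its lowest located minimum, in free energy (low modes after Grimme, 1 M) at ωB97M-V/def2-TZVP//B3LYP-D3(BJ)/def2-SVP in the gas phase.

That leaves the starting point. Every number so far stands on the reactant at its lowest located minimum. The path has a starting point of its own, and this second zero yields a barrier of 26.3 kcal/mol above the minimum at the reactant end of the path, in electronic energy at ωB97M-V/def2-TZVP//B3LYP-D3(BJ)/def2-SVP in the gas phase.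

Where does the step lead?

The calculation finds a -12.0 kcal/mol reaction energy between the minima at the two ends of the path, in electronic energy at B3LYP-D3(BJ)/def2-SVP in the gas phase.

The step has a -12.8 kcal/mol reaction energy between the minima at the two ends of the path, in electronic energy at ωB97M-V/def2-TZVP//B3LYP-D3(BJ)/def2-SVP in the gas phase.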